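The forecaster could see the drawn structures and the list of bonds that change, and it could see no energy, no length and no bond order from the calculation. The molecule is `C[CH2:9][O:3][CH2:6]/[N:2]=[N:7]\[H]`. Reading along the chain, an ethyl group sits on O3 through C9, O3 is joined to C6, C6 carries N2, N2 is double-bonded to N7, and N7 carries H7. In this one step C6-C9 and O3-H7 form, while C6-N2, N7-H7 and C9-O3 break. The products are `CCCO` and `N#N`. The reacting atoms form a ring of six atoms at the transition state.

What should such a step cost, and how should its transition state look? The forecaster reasoned that the products would lie far below the reactant, since a nitrogen triple bond would be created and a weak carbon-nitrogen bond would disappear. It reasoned that this pull would bring the transition state toward the reactant side. The heavy atoms should then have moved only part of their way there.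

The forecaster judged that the hard part would be the ethyl shift and that the nitrogen loss would be the easier part. A carbon-oxygen bond would have to be cleaved while a carbon-carbon bond formed at C6. The forecaster reasoned that O3 would help by taking up the hydrogen. It expected the methyl on C9 to give the moving carbon only weak support. An alkyl shift of this plain kind should be costly, and the hydrogen transfer would have to keep pace with it. The forecaster argued that nitrogen loss in the same motion would keep the cost under that of a simple homolysis. At the transition state C6-C9 should still be long, and C9-O3 should be only moderately stretched. The forecaster concluded that the transition state would be early.

Now to the calculation. What follows is electronic energy at ωB97M-V/def2-TZVP on geometries from B3LYP-D3(BJ)/def2-SVP in the gas phase wherever nothing else is named, with each barrier counted from the minimum at the reactant end of the path. Across the whole step the calculation has a reaction energy of -60.6 kcal/mol in electronic energy between the minima at the two ends of the path at ωB97M-V/def2-TZVP//B3LYP-D3(BJ)/def2-SVP in the gas phase. The climb comes out as a 75.4 kcal/mol barrier in electronic energy above the minimum at the reactant end of the path at ωB97M-V/def2-TZVP//B3LYP-D3(BJ)/def2-SVP in the gas phase. The blind forecast of 35.0 kcal/mol for the barrier in electronic energy above the minimum at the reactant end of the path at ωB97M-V/def2-TZVP//B3LYP-D3(BJ)/def2-SVP in the gas phase was 40.4 kcal/mol too low.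

On to the geometry, beginning with the new carbon-carbon bond, which finishes with a C6-C9 distance of 1.53 Å at the product end of the path, set against a C6-C9 distance of 2.17 Å at the transition state. The forecast of 2.20 Å for C6-C9 was 0.03 Å too long, which counts as a hit. The bond from C9 to oxygen starts from a C9-O3 distance of 1.43 Å at the reactant end of the path, and the calculation then has a C9-O3 distance of 1.96 Å at the transition state. The forecast of 1.90 Å for C9-O3 was 0.06 Å too short, which counts as a hit. Next is H7, which sits between an N7-H7 distance of 1.26 Å and an O3-H7 distance of 1.25 Å. This structure has a single imaginary frequency of 1339i cm-1. Of the stretching of the several forming and breaking bonds in the imaginary mode, O3-H7 makes up 55%, and of the stretching of the several forming and breaking bonds in the imaginary mode, N7-H7 makes up 37%.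

How far has each bond come? For that question, the charges are IAO charges and the bond orders are of Wiberg's kind, in the IAO basis, at B3LYP-D3(BJ)/def2-SVP. The several forming and breaking bonds have made 44% of their change in bond order on average at the transition state, with a synchronicity of 0.86 at the transition state. C9-O3 stands at 68% of its change in bond order at the transition state, and C6-C9 stands at 30% of its change in bond order. C6-N2 stands at 35% of its change in bond order. N7-H7 and O3-H7 are about equally far along at the transition state. The blind forecast that the transition state would be early does not hold: the transition state is central.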